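I start with what is drawn: `C[Si:8](C)(C)[C@@H:4]1[CH:1]=[CH:2][CH:5]=[C:7]1F`. The ring has five carbons. C4 is its one saturated carbon. It carries a hydrogen and the trimethylsilyl group, with Si8 as the silicon. C4 has two ring neighbours. C1 carries a hydrogen. C7 carries the fluorine. The ring double bonds are C1-C2 and C5-C7, and C2-C5 joins them. Silicon sits next to two carbons, one with a hydrogen and one with a fluorine. That gives me two routes around the ring. I fix both on paper before I touch any number.

Path 1 goes to the hydrogen-bearing neighbour. Si8-C1 forms. Si8-C4 breaks. C4-C7 rises to a double bond, and C2-C5 rises to a double bond. C1-C2 drops to a single bond, and C5-C7 drops to a single bond. The result is `C[Si:8](C)(C)[C@@H:1]1[CH:2]=[CH:5][C:7](F)=[CH:4]1`. Silicon now sits on C1, and the fluorine stays on C7, which remains part of a ring double bond.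

Path 2 goes to the fluorine-bearing neighbour. Si8-C7 forms. Si8-C4 breaks. C4-C1 rises to a double bond, and C5-C2 rises to a double bond. C7-C5 drops to a single bond, and C2-C1 drops to a single bond. The result is `C[Si:8](C)(C)[C:7]1(F)[CH:4]=[CH:1][CH:2]=[CH:5]1`. Silicon and fluorine both sit on C7 in that product, and C7 is now the saturated ring carbon.

So the two routes share one broken bond and differ in the new one. Silicon keeps its three methyl groups on both. C4 keeps its hydrogen on both.

What would one expect from these structures alone? The forecaster reasoned that the fluorine at the receiving carbon would decide the matter. The forecaster argued that the methyl groups would be pushed toward the fluorine on the way to C7. The forecaster reasoned that the receiving carbon would take up electron density as the new bond formed. It expected the fluorine lone pairs to repel that density on C7. The forecaster judged that C1 would escape both penalties. The forecaster expected that path 1 would have the lower barrier, and it guessed a definite size for the gap.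

Energies come next. What follows is electronic energy at ωB97M-V/def2-TZVP on geometries from B3LYP-D3(BJ)/def2-SVP in the gas phase wherever nothing else is named, with each barrier counted from the reactant at its lowest located minimum. The blind forecast that path 1 would have the lower barrier holds: the barrier in electronic energy above the reactant at its lowest located minimum at ωB97M-V/def2-TZVP//B3LYP-D3(BJ)/def2-SVP in the gas phase on path 1, 15.0 kcal/mol, is lower than that on path 2, 18.8 kcal/mol. As for the size of the gap, the blind forecast of 2.5 kcal/mol for the gap by which path 1 would lie below the other, both barriers taken in electronic energy above the reactant at its lowest located minimum at ωB97M-V/def2-TZVP//B3LYP-D3(BJ)/def2-SVP in the gas phase, came out 1.3 kcal/mol too small, which counts as a hit.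

Now I want the geometry at each top. By bond order is meant the Wiberg bond order in the IAO basis, at B3LYP-D3(BJ)/def2-SVP. I take path 1 on its own. Silicon shows lengths of 2.21 Å for Si8-C1 and 2.18 Å for Si8-C4 at the transition state of path 1. Si8-C1 has made 48% of its change in bond order, and Si8-C4 has made 50% of its change in bond order. I note the balance between the two silicon bonds here: Si8-C4 and Si8-C1 are about equally far along at the transition state of path 1.

I turn to path 2 and ask the same two things. Silicon shows lengths of 2.22 Å for Si8-C7 and 2.26 Å for Si8-C4 at the transition state of path 2. Si8-C7 has made 50% of its change in bond order, and Si8-C4 has made 56% of its change in bond order. One question on position along the way remains for the pair. The transition state is central in both paths.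

I set the two barriers side by side. The barrier in electronic energy above the reactant at its lowest located minimum at ωB97M-V/def2-TZVP//B3LYP-D3(BJ)/def2-SVP in the gas phase of path 1 lies 3.8 kcal/mol below that of path 2. Path 1 is favoured over path 2, of the paths computed.

A second pair of barriers is at hand, from the level of the geometries. The barrier in electronic energy above the reactant at its lowest located minimum at B3LYP-D3(BJ)/def2-SVP in the gas phase on path 2, 20.2 kcal/mol, is higher than that on path 1, 16.8 kcal/mol.

Now the two products, each measured against the same reactant. The reaction energy in electronic energy between the separate, relaxed molecules of the two sides at ωB97M-V/def2-TZVP//B3LYP-D3(BJ)/def2-SVP in the gas phase on path 1, -0.3 kcal/mol, is lower than that on path 2, 8.0 kcal/mol.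

I go back to the one bond that both routes break, Si8-C4. I compare its length across the pair. Si8-C4 at the transition state of path 1, 2.18 Å, is shorter than that bond at the transition state of path 2, 2.26 Å. I compare its progress as well. The share of its change in bond order that Si8-C4 has made at the transition state of path 2, 56%, is larger than that at the transition state of path 1, 50%.

Does the Si8-C4 distance at the transition state go along with the barrier here?

In this pair the lower barrier in electronic energy above the reactant at its lowest located minimum at ωB97M-V/def2-TZVP//B3LYP-D3(BJ)/def2-SVP in the gas phase goes with the shorter Si8-C4 distance at the transition state.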